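`Cl[C:6]#[N+:8][O-:1].CC(=O)[C:3]1=[CH:5]C(=O)C=CC1=O`

Every member of this series pairs the same small molecule, `[O-:1][N+:8]#[C:6]Cl`, with a six-membered ring that carries two ring carbonyl groups, and one substituent on that ring changes from member to member. In the small partner, C6 bears a chlorine atom and is joined by a triple bond to N8. N8 bears O1, and the two are drawn with a positive formal charge on N8 and a negative one on O1. In the ring partner the reacting double bond is C5-C3. C5 bears a hydrogen atom, C3 bears the group that varies, and each of the two is joined on its other side to a ring carbonyl carbon. A second ring double bond lies between the two carbonyl carbons, away from the reacting atoms, and it stands unchanged in every drawn product.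

For the acetyl member the whole change is `Cl[C:6]#[N+:8][O-:1].CC(=O)[C:3]1=[CH:5]C(=O)C=CC1=O>>CC(=O)[C@@:3]12C(=O)C=CC(=O)[C@@H:5]1[C:6](Cl)=[N:8][O:1]2`. Two bonds form, C6-C5 and O1-C3. C5-C3 drops to a single bond, and C6-N8, drawn triple in the small partner, stands as a double bond in the product. O1-N8 is drawn single on both sides. All five members share this list of bonds. The reacting atoms O1, N8, C6, C5 and C3 form a ring of five atoms at the transition state. In the drawn product, a five-membered ring shares the C5-C3 bond with the six-membered ring. C6 keeps its chlorine atom, C5 keeps its hydrogen atom, and C3 keeps the varied group, now beside O1, C5 and a ring carbonyl carbon.

What differs sits directly on a reacting atom: on C3, the carbon that takes up O1. C5, the carbon that takes up C6, bears the same hydrogen atom throughout. As drawn, the members fall into two groups. In the bromo, fluoro and chloro members, `O=C1C=CC(=O)[C:3](Br)=[CH:5]1`, `O=C1C=CC(=O)[C:3](F)=[CH:5]1` and `O=C1C=CC(=O)[C:3](Cl)=[CH:5]1`, one halogen atom is bonded to C3. In the acetyl and methoxycarbonyl members, `CC(=O)[C:3]1=[CH:5]C(=O)C=CC1=O` and `COC(=O)[C:3]1=[CH:5]C(=O)C=CC1=O`, C3 bears a carbonyl carbon outside the ring, in addition to its neighbour in the ring. The acetyl group ends in a methyl group on that carbon, and in the methoxycarbonyl group an oxygen atom stands between that carbon and the methyl group.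

Three questions are open. How high is the barrier of each member? How long are the two new bonds at the saddle point? Which charge on the reacting atoms goes along with the barrier?

For the energies, energies are given in electronic energy at ωB97M-V/def2-TZVP//B3LYP-D3(BJ)/def2-SVP in the gas phase, unless something else is named, and a barrier is counted from the separated molecules. The calculation places the five members in rising order of the barrier in electronic energy above the separated molecules at ωB97M-V/def2-TZVP//B3LYP-D3(BJ)/def2-SVP in the gas phase: the acetyl member, 2.2 kcal/mol; the methoxycarbonyl member, 4.1 kcal/mol; the bromo member, 6.7 kcal/mol, and the chloro member, 6.8 kcal/mol, and the fluoro member, 6.8 kcal/mol, about the same. The series spans a range of 4.6 kcal/mol between the lowest and the highest value of the barrier in electronic energy above the separated molecules at ωB97M-V/def2-TZVP//B3LYP-D3(BJ)/def2-SVP in the gas phase in the series.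

For the structures at the saddle point, by bond order is meant the Wiberg bond order in the IAO basis, by charge the IAO charge, at B3LYP-D3(BJ)/def2-SVP. With a carbonyl carbon on C3, the optimised structures show C6-C5 at 2.20 Å and O1-C3 at 2.40 Å at the transition state of the acetyl member, beside C6-C5 at 2.18 Å and O1-C3 at 2.39 Å at the transition state of the methoxycarbonyl member. With a halogen atom on C3, the computed distances are C6-C5 at 2.17 Å and O1-C3 at 2.42 Å at the transition state of the bromo member, C6-C5 at 2.22 Å and O1-C3 at 2.37 Å at the transition state of the fluoro member and C6-C5 at 2.18 Å and O1-C3 at 2.43 Å at the transition state of the chloro member. The transition state is early in all five members.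

What charge does O1, the atom of the small partner that meets C3, carry at the saddle point? With a carbonyl carbon on C3, the structures carry a charge of -0.28 e on O1 at the transition state of the acetyl member and a charge of -0.27 e on O1 at the transition state of the methoxycarbonyl member. With a halogen atom on C3, there is a charge of -0.28 e on O1 at the transition state of the bromo member, a charge of -0.29 e on O1 at the transition state of the fluoro member and a charge of -0.28 e on O1 at the transition state of the chloro member.

Does the charge on C5 at the transition state go along with the barrier? At this carbon, in rising order of the charge on C5 at the transition state: the fluoro member, -0.24 e; the chloro member, -0.20 e, and the bromo member, -0.19 e, about the same; the methoxycarbonyl member, -0.16 e, and the acetyl member, -0.15 e, about the same. Among the five members, in every pair that differs in both, the lower barrier in electronic energy above the separated molecules at ωB97M-V/def2-TZVP//B3LYP-D3(BJ)/def2-SVP in the gas phase goes with the less negative charge on C5 at the transition state; in one further pair the barrier differs though that charge does not. C3 is the carbon that bears the varied group and takes up O1. Does the charge on C3 at the transition state go along with the barrier? At this carbon, in rising order of the charge on C3 at the transition state: the bromo member, -0.08 e, and the acetyl member, -0.07 e, and the methoxycarbonyl member, -0.06 e, about the same; the chloro member, -0.03 e; the fluoro member, 0.29 e. Among the five members, in every pair that differs in both, the lower barrier in electronic energy above the separated molecules at ωB97M-V/def2-TZVP//B3LYP-D3(BJ)/def2-SVP in the gas phase goes with the more negative charge on C3 at the transition state; in three further pairs the barrier differs though that charge does not.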